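How high is the barrier when a copper hydride hands its hydrogen to a bound alkene? That is what I want from this step, but the drawing comes first, and I want to read it properly before touching any energy.

`[CuH:5]<-1<-2(<-[CH:2](=[CH2:3]2)C(Nc2cc3c(nc2)onc3C)=O)<-[P](C(C)C)(C(C)C)CC[P:1]1(C(C)C)C(C)C>>[Cu:5]<-1(<-[P:1](C(C)C)(CC[P]1(C(C)C)C(C)C)C(C)C)[C@@H:2]([CH3:3])C(=O)Nc1cc2c(nc1)onc2C`

The step is the shift of a hydride from copper to the end carbon of a bound alkene. Start with the metal. Cu5 carries H5 directly, and it grips C2 and C3 together, side-on, as one alkene. In the starting complex Cu5 holds bis(diisopropylphosphino)ethane. P1 is one of its donor atoms, and the ring it closes with copper stays whole through the step.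

Now the alkene itself. C3 is the bare end, a terminal methylene. C2 carries one hydrogen and an amide carbonyl, and the amide nitrogen sits on a fused bicyclic heteroaromatic group with a methyl substituent. That ring system takes no part in the drawn change.

Which atoms move? In the drawing C3-H5 forms while Cu5-H5 and Cu5-C3 break. The other alkene carbon, C2, keeps its tie to Cu5 and becomes a stereocentre on the metal, with C3 and H5 together as a new methyl group on it.

A word on the tools. A neural network potential named OrbMol v2 gave the coordinates and energies; OrbMol v2 was fitted to ωB97M-V/def2-TZVPD, and a small network taught at that level on like steps corrected energies and geometries alike.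

Some things stay open on paper. Which way round does the hydride add? The drawing fixed the direction of addition, the calculation did not choose it, and the direction that puts Cu5 on C3 is not covered here. Was any other part of the molecule given a try? No other reactive group of the molecule was examined. And which spin state applies? All three points were calculated as singlets.

Now the shape, hydrogen first. Cu5-H5 is 1.56 Å in the starting form and 1.58 Å at the top of the barrier. C3-H5 is 1.82 Å at the top of the barrier and 1.09 Å in the final form. Then the metal and the end carbon. Cu5-C3 runs from 2.08 Å in the starting form to 2.06 Å at the top of the barrier and to 2.93 Å in the final form. The old alkene unit comes next. C2-C3 is 1.38 Å in the starting form, 1.42 Å at the top of the barrier and 1.52 Å in the final form. Last, the remaining contacts on copper. Cu5-C2 is 2.03 Å in the final form. At the top of the barrier Cu5-P1 is 2.29 Å, in the final form 2.28 Å.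

Back to the opening question. Counting starts at the starting form, in gas-phase electronic energy. The step passes through a saddle point 1.8 kcal/mol above the start. The barrier is that of one starting conformer. The end lies 24.6 kcal/mol below the start, which leaves a return barrier of 26.4 kcal/mol.

Caveats to keep in the margin. In one direction, forward or back, the barrier lies near the method's error. Electronic energies hold no zero-point energy, while a hydrogen moves in this step.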